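`CC(N)[C:3](=[O:6])[CH:8](C)[NH2:5]`

C3 is a carbonyl carbon and carries the oxygen O6. On one side of it stands a carbon with an amino group and a methyl group; on the other stands C8, with a methyl group and the amino nitrogen N5. The step runs as `CC(N)[C:3](=[O:6])[CH:8](C)[NH2:5]>>CC(N)[C:3]1([NH2:5])[O:6][CH:8]1C`. In the product, N5 sits on C3, and O6 bridges C3 and C8 in a three-membered ring. The bonds C3-N5 and C8-O6 form, C8-N5 breaks, and C3-O6 drops to a single bond.

The forecaster reasoned that the product would lie well above the reactant, since a stable carbonyl group would be traded for a three-membered ring. The transition state should therefore lie late. N5 was mistakenly thought to be the only nucleophile at hand, though the other amino group is one too; C3 was thought to be the electrophile. The forecaster expected N5 to lean onto C3 first, with the C3-N5 bond building while N5 stayed on C8. Only then should C8-N5 stretch, and O6 should swing onto C8 to make C8-O6 last. The forecaster concluded that the path would run in two stages through a single transition state. The forecaster argued that the barrier would have to pay for an amine addition to a ketone, the breaking of a carbon-nitrogen bond and the closing of a three-membered ring.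

To follow the path, note that unless something else is named, an energy here is an electronic energy at B3LYP-D3(BJ)/def2-SVP in the gas phase, and a barrier is counted from the minimum at the reactant end of the path. By bond order is meant the Wiberg bond order in the IAO basis. The atom to watch is N5, with its two bonds C3-N5 and C8-N5. At 24% of the stretch of the path in which the bonds change the electronic energy at B3LYP-D3(BJ)/def2-SVP in the gas phase is 36.6 kcal/mol above the minimum at the reactant end of the path, with C3-N5 at 1.74 Å (bond order 0.41), C8-O6 at 2.36 Å (0.08), C8-N5 at 1.58 Å (0.90).

Where on this stretch does the transition state lie? The transition state comes at 55% of the stretch of the path in which the bonds change. The blind forecast that the transition state would be late does not hold: judged by how far the bond changes have come at the transition state, 52% on average (under 40% early, over 60% late), the transition state is central; the per cent of the stretch says where it lies on the way, which is another measure.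

How high is the barrier? The calculation gives a barrier of 68.9 kcal/mol in electronic energy above the minimum at the reactant end of the path at ωB97M-V/def2-TZVP//B3LYP-D3(BJ)/def2-SVP in the gas phase. The energies along the path itself give a barrier of 67.2 kcal/mol in electronic energy above the minimum at the reactant end of the path at B3LYP-D3(BJ)/def2-SVP in the gas phase. The blind forecast of 65.0 kcal/mol for the barrier in electronic energy above the minimum at the reactant end of the path at B3LYP-D3(BJ)/def2-SVP in the gas phase came out 2.2 kcal/mol too low.

Do C3-N5 and C8-O6 change together or one after the other? The blind forecast that C3-N5 would change before C8-O6 along the path holds: along the path C3-N5 changes before C8-O6. C3-N5 is half changed at 34% of the stretch of the path in which the bonds change. C8-N5 is half changed at 53% of that stretch. C8-O6 is half changed at 67% of that stretch. C3-N5 is further along than C8-O6 at the transition state. The blind forecast that the path would run in two stages does not hold: the path has a single stage.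

Then the bond to look at is C8-O6. At 99% of the stretch of the path in which the bonds change the electronic energy at B3LYP-D3(BJ)/def2-SVP in the gas phase is 34.6 kcal/mol above the minimum at the reactant end of the path, with C3-N5 at 1.43 Å (bond order 1.03), C8-O6 at 1.72 Å (0.82), C8-N5 at 2.40 Å (0.02). The point at 99% of that stretch is not the path's end: its energy stands 23.5 kcal/mol above the minimum at the product end of the path. The step has a reaction energy of 11.1 kcal/mol in electronic energy between the minima at the two ends of the path at B3LYP-D3(BJ)/def2-SVP in the gas phase.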